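A five-membered ring containing sulfur shares one edge with a five-membered ring containing two adjacent nitrogen atoms, and a single bond joins this fused pair to a benzene ring: `C1CN(CCN1C[C@H](NC(c1sc2n(C)[n:2][c:4]([c:1]2[cH:7]1)-[c:3]1[cH:6]ccc[c:5]1[CH3:9])=O)C)c1ncccn1`. The nitrogen bonded to N2 carries a methyl group, and the sulfur ring carries an amide at the carbon next to sulfur. The amide nitrogen leads to a stereogenic carbon bearing a methyl group, and from there a methylene group reaches a six-membered ring with two nitrogen atoms, the other nitrogen of which bears a pyrimidine ring. That chain lies away from the moving part, the single bond C3-C4. The motion is the passage of two joined aromatic rings through one plane. Atom C3 belongs to the benzene ring, and atom C4 belongs to the ring with the two adjacent nitrogen atoms. The source of the energies and structures is a neural network potential, OrbMol v2. Around C3-C4, C1 belongs to a fused ring, N2 is bare, C5 bears a methyl group and C6 bears a hydrogen. Going through the plane brings C5 past N2 and C6 past C1. The drawing leaves questions open. How far do the rings stand from a common plane at each end? Which atoms come nearest each other during the crossing? What energy does the crossing demand, and do the two ends differ? The geometry comes first. The twist of one ring against the other goes from about 40° at the outset to 0° at the top and to about 35° at the finish. At the top the dihedral angle C5-C3-C4-C1 comes to 180°. At the top C3-C4 measures 1.48 Å; it is 1.47 Å at the outset and 1.47 Å at the finish. The angle C3-C4-C1 is 127° at the outset, 128° at the top and 127° at the finish. Where C5 passes N2, the nearest approach is H9···N2 at 2.55 Å. The potential mimics ωB97M-V/def2-TZVPD. Where C6 passes C1, the nearest approach is H6···H7 at 2.05 Å. The energies complete the account. Gas-phase electronic energy is meant, measured from the first minimum. The passage crosses a saddle point 1.4 kcal/mol above the start. The path was traced from a single initial conformer. The end lies at 0.1 kcal/mol against the start, which counts as level. The passage with C5 facing C1 was not computed.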